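The question: how high is the barrier of the step `N#Cc1cccc([C@@H:2]([CH:6]=[CH2:7])[S:8][C:9]#[N:3])c1>>N#Cc1cccc(/[CH:2]=[CH:6]\[CH2:7][N:3]=[C:9]=[S:8])c1`, and what does that number depend on? As drawn, C2 carries the aryl ring with its meta cyano group, the vinyl group of C6 and C7, and S8 of the thiocyanate group, in which C9 is triply bonded to N3. The bond N3-C7 forms and S8-C2 breaks. C6-C7 drops to a single bond and C9-N3 drops to a double bond, while C2-C6 and C9-S8 each rise to a double bond. The reacting atoms C2, C6, C7, N3, C9 and S8 form a ring of six atoms at the transition state. As drawn, from left to right, this step is a [3,3]-sigmatropic rearrangement of an allylic cyanate or thiocyanate to an isocyanate or isothiocyanate.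

The forecaster reasoned that benzylic C2 would pass developing charge or radical character into the aryl ring. It thought the meta cyano group would blunt cationic character slightly. The forecaster judged that nitrogen would be a good terminus for the shift. The forecaster concluded that the barrier would lie somewhat below that of a plain allyl thiocyanate. For the reaction energy the forecaster expected two effects to point the same way. It reasoned that the isothiocyanate linkage should be more stable than the thiocyanate linkage with its weak single carbon-sulfur bond. It reasoned that the new C2-C6 double bond would be conjugated with the aryl ring. The forecaster thought the cis alkene would cost a little without erasing that gain. The forecaster concluded that the step should be clearly downhill.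

A number needs a convention: unless something else is named, barriers are counted from the reactant at its lowest located minimum and given in electronic energy, in the gas phase, at ωB97M-V/def2-TZVP//B3LYP-D3(BJ)/def2-SVP. The calculation arrives at a barrier of 25.7 kcal/mol at ωB97M-V/def2-TZVP//B3LYP-D3(BJ)/def2-SVP in the gas phase, in electronic energy, above the reactant at its lowest located minimum. The blind forecast of 22.0 kcal/mol for the barrier in electronic energy above the reactant at its lowest located minimum at ωB97M-V/def2-TZVP//B3LYP-D3(BJ)/def2-SVP in the gas phase turned out 3.7 kcal/mol too low.

The end of the path offers a second starting point, and from it the step has a barrier of 25.7 kcal/mol at ωB97M-V/def2-TZVP//B3LYP-D3(BJ)/def2-SVP in the gas phase, in electronic energy, above the minimum at the reactant end of the path.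

The level of theory comes next. One set of structures, the saddle point and the minima on both sides as optimised at B3LYP-D3(BJ)/def2-SVP, gives a barrier in electronic energy above the reactant at its lowest located minimum in the gas phase of 15.5 kcal/mol at B3LYP-D3(BJ)/def2-SVP, 16.3 kcal/mol at B3LYP-D3(BJ)/def2-TZVP, 24.2 kcal/mol at M06-2X/6-311+G(d,p), 24.1 kcal/mol at ωB97X-D/6-311+G(d,p) and 25.7 kcal/mol at ωB97M-V/def2-TZVP. Three shifts start from the geometry's own level. First, from B3LYP-D3(BJ)/def2-SVP to B3LYP-D3(BJ)/def2-TZVP//B3LYP-D3(BJ)/def2-SVP the barrier, counted from the reactant at its lowest located minimum, moves by 0.8 kcal/mol: the two values count as about the same; both barriers are in electronic energy in the gas phase. Second, from B3LYP-D3(BJ)/def2-SVP to M06-2X/6-311+G(d,p)//B3LYP-D3(BJ)/def2-SVP the barrier, counted from the reactant at its lowest located minimum, rises by 8.7 kcal/mol; both barriers are in electronic energy in the gas phase. Third, from B3LYP-D3(BJ)/def2-SVP to ωB97X-D/6-311+G(d,p)//B3LYP-D3(BJ)/def2-SVP the barrier, counted from the reactant at its lowest located minimum, rises by 8.6 kcal/mol; both barriers are in electronic energy in the gas phase.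

The solvent shifts come last. Going from the gas phase to a conductor-like polarizable continuum model of acetonitrile at B3LYP-D3(BJ)/def2-SVP, in electronic energy, moves the barrier, counted from the reactant at its lowest located minimum, by 0.2 kcal/mol: the two values count as about the same, while going from the gas phase to the SMD (solvation model based on density) continuum model of acetonitrile at B3LYP-D3(BJ)/def2-SVP, in electronic energy, lowers the barrier, counted from the reactant at its lowest located minimum, by 1.7 kcal/mol. In the other medium, going from the gas phase to a conductor-like polarizable continuum model of toluene at B3LYP-D3(BJ)/def2-SVP, in electronic energy, moves the barrier, counted from the reactant at its lowest located minimum, by 0.1 kcal/mol: the two values count as about the same, while going from the gas phase to the SMD (solvation model based on density) continuum model of toluene at B3LYP-D3(BJ)/def2-SVP, in electronic energy, lowers the barrier, counted from the reactant at its lowest located minimum, by 1.4 kcal/mol.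

What remains is where the step leads. The path shows a reaction energy of -15.0 kcal/mol at B3LYP-D3(BJ)/def2-SVP in the gas phase, in electronic energy, between the minima at the two ends of the path. The path also shows a reaction energy of -6.4 kcal/mol at ωB97M-V/def2-TZVP//B3LYP-D3(BJ)/def2-SVP in the gas phase, in electronic energy, between the minima at the two ends of the path. The step has a reaction energy of -5.8 kcal/mol at ωB97M-V/def2-TZVP//B3LYP-D3(BJ)/def2-SVP in the gas phase, in electronic energy, between the reactant and the product, each at its lowest located minimum. The blind forecast of -12.0 kcal/mol for the reaction energy in electronic energy between the reactant and the product, each at its lowest located minimum at ωB97M-V/def2-TZVP//B3LYP-D3(BJ)/def2-SVP in the gas phase turned out 6.2 kcal/mol too low.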